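`Fc1c(F)c(F)c([C:2](=[CH:3]/[CH:11]=[CH2:10])/[CH:9]=[CH:8]\[CH3:7])c(F)c1F`

Let us begin with the two ends of the chain. C7 is a methyl carbon carrying H7, and C10 is a terminal methylene carbon. The chain runs from C7 through C8, C9, C2, C3 and C11 to C10, and the pentafluorophenyl ring sits on C2, the middle carbon of that chain, with neither end bearing it. We write the step on the board as `Fc1c(F)c(F)c([C:2](=[CH:3]/[CH:11]=[CH2:10])/[CH:9]=[CH:8]\[CH3:7])c(F)c1F>>Fc1c(F)c(F)c([C:2](/[CH:3]=[CH:11]\[CH3:10])=[CH:9]/[CH:8]=[CH2:7])c(F)c1F`.

Reading across the arrow, the H7-C7 bond breaks and the H7-C10 bond forms. C7-C8 rises to a double bond while C8-C9 drops to a single bond. C9-C2 rises to a double bond while C2-C3 drops to a single bond. C3-C11 rises to a double bond while C11-C10 drops to a single bond.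

The step drawn here, read from left to right, is a [1,7]-sigmatropic hydrogen shift.

How high should this climb be, judging from the structures alone? The forecaster pictured a helical transition state with the two ends of the chain twisted toward each other. The forecaster reasoned that the cis methyl-bearing double bond would already place C7 and C10 in such a helix, and it expected no large extra cost for reaching the reactive conformer. The forecaster judged that the electron-poor ring on C2 would be twisted out of the plane of the chain. It reasoned that the ring would have only a small net effect on the barrier. The forecaster also reasoned that the two sides would share one constitution, and it expected the two minima to be essentially equal in energy.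

Now we need an energy. The level is ωB97M-V/def2-TZVP//B3LYP-D3(BJ)/def2-SVP in the gas phase and the energies are given in electronic energy, unless something else is named; a barrier is counted from the reactant at its lowest located minimum. For the saddle point of our step, the calculation arrives at a barrier in electronic energy above the reactant at its lowest located minimum at ωB97M-V/def2-TZVP//B3LYP-D3(BJ)/def2-SVP in the gas phase that comes to 27.2 kcal/mol. The blind forecast of 23.0 kcal/mol for the barrier in electronic energy above the reactant at its lowest located minimum at ωB97M-V/def2-TZVP//B3LYP-D3(BJ)/def2-SVP in the gas phase lies 4.2 kcal/mol under the calculated value.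

We now walk through the kinds of energy, one at a time. Zero-point motion brings us to a barrier in electronic energy with zero-point energy above the reactant at its lowest located minimum at ωB97M-V/def2-TZVP//B3LYP-D3(BJ)/def2-SVP in the gas phase that comes to 24.9 kcal/mol. For the enthalpy we write down a barrier in enthalpy above the reactant at its lowest located minimum at ωB97M-V/def2-TZVP//B3LYP-D3(BJ)/def2-SVP in the gas phase that comes to 23.9 kcal/mol. The free energy enters the board as a barrier in free energy (harmonic, 1 atm) above the reactant at its lowest located minimum at ωB97M-V/def2-TZVP//B3LYP-D3(BJ)/def2-SVP in the gas phase that comes to 26.8 kcal/mol. Giving the low modes their own treatment, we have a barrier in free energy (low modes after Grimme, 1 atm) above the reactant at its lowest located minimum at ωB97M-V/def2-TZVP//B3LYP-D3(BJ)/def2-SVP in the gas phase that comes to 26.5 kcal/mol.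

The standard state of a free energy for dissolved species is the fixed molar concentration to which each species is referred, where a gas is referred to a fixed pressure. On that footing the harmonic treatment gives a barrier in free energy (harmonic, 1 M) above the reactant at its lowest located minimum at ωB97M-V/def2-TZVP//B3LYP-D3(BJ)/def2-SVP in the gas phase that comes to 26.8 kcal/mol. The final entry in this column is a barrier in free energy (low modes after Grimme, 1 M) above the reactant at its lowest located minimum at ωB97M-V/def2-TZVP//B3LYP-D3(BJ)/def2-SVP in the gas phase that comes to 26.5 kcal/mol.

Where does the step lead? We get a 0.0 kcal/mol reaction energy in electronic energy between the minima at the two ends of the path at B3LYP-D3(BJ)/def2-SVP in the gas phase. We find a 0.3 kcal/mol reaction energy in electronic energy between the minima at the two ends of the path at ωB97M-V/def2-TZVP//B3LYP-D3(BJ)/def2-SVP in the gas phase. We note a 0.0 kcal/mol reaction energy in electronic energy between the separate, relaxed molecules of the two sides at ωB97M-V/def2-TZVP//B3LYP-D3(BJ)/def2-SVP in the gas phase. The blind forecast of 0.0 kcal/mol for the reaction energy in electronic energy between the separate, relaxed molecules of the two sides at ωB97M-V/def2-TZVP//B3LYP-D3(BJ)/def2-SVP in the gas phase is exactly the calculated value and counts as a hit.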